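`C/[N:1]=[N+:9](\C)[N-:6]c1ccccc1Cl.Br[C:4]#[CH:5]>>C[N:1]1[N:9](C)[N:6](c2ccccc2Cl)[C:4](Br)=[CH:5]1`

`C/[N:1]=[N+:9](\C)[N-:6]c1ccccc1.Br[C:4]#[CH:5]>>C[N:1]1[N:9](C)[N:6](c2ccccc2)[C:4](Br)=[CH:5]1`

As drawn, from left to right, either reaction is a 1,3-dipolar cycloaddition of an azimine to an alkyne.

What stays the same in both reactions: the alkyne partner and the three-nitrogen chain of the azimine. The alkyne is bromoethyne, with bromine on C4, hydrogen on C5, and a triple bond between them. The azimine chain runs N1, N9, N6. N1 carries a methyl group and is drawn double-bonded to N9. N9 carries the second methyl group and the formal positive charge. N6 carries the formal negative charge and an aryl ring.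

Same bond changes for both: two bonds form, N1-C5 and N6-C4, and nothing is drawn as breaking. N1-N9 drops to a single bond, and C5-C4 goes from a triple bond to a double bond.

The one changed group is the aryl ring on N6. The phenyl member has a plain phenyl ring there. The 2-chlorophenyl member has the same ring with a chlorine on the ring carbon beside the one bonded to N6. Note for later: the changed group stands directly on N6, an atom that gains a bond.

Each product is a ring of five atoms, N1, N9, N6, C4 and C5, drawn with no formal charges. C4 and C5 share the ring's double bond, with bromine on C4 and hydrogen on C5. The methyl groups stay on N1 and N9, and the aryl ring stays on N6.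

No structure is optimised anew for either level: the geometries are those of B3LYP-D3(BJ)/def2-SVP; gaps of 1.0 kcal/mol or less are left uncalled; the barriers are given in electronic energy, in the gas phase; the two barriers have the same kind of zero: the separated molecules.

The 2-chlorophenyl member comes to a barrier of 17.5 kcal/mol at B3LYP-D3(BJ)/def2-SVP, the phenyl member to one of 11.0 kcal/mol; the phenyl member's is the lower by 6.5 kcal/mol.

At B3LYP-D3(BJ)/def2-TZVP the calculation gives 21.2 kcal/mol for the 2-chlorophenyl member and 14.6 kcal/mol for the phenyl member; the phenyl member's is the lower by 6.6 kcal/mol.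

Between B3LYP-D3(BJ)/def2-SVP and B3LYP-D3(BJ)/def2-TZVP the two barriers move by +3.7 kcal/mol (the 2-chlorophenyl member) and +3.6 kcal/mol (the phenyl member); the gap, the phenyl member's barrier less the 2-chlorophenyl member's, goes from -6.5 kcal/mol to -6.6 kcal/mol: a move of 0.1 kcal/mol.

Taking the counted pairs of the class together, 532 pairs of 359 reactions, a gap moves by 0.6 kcal/mol in the median where a barrier moves by 5.1 kcal/mol (sizes alone), and by 1.4 kcal/mol or less in eight pairs of ten; the order that is called at B3LYP-D3(BJ)/def2-SVP, in 355 pairs, stands at B3LYP-D3(BJ)/def2-TZVP in 311, is turned round in none and is too close to call in 44; this pair is among those counted.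

For a further pair of this class, the gap at B3LYP-D3(BJ)/def2-TZVP is usually found within 1.4 kcal/mol of the gap at B3LYP-D3(BJ)/def2-SVP; against a gap's 0.6 kcal/mol, a barrier's own median move is 5.1 kcal/mol: twice as much or more; the 1.4 kcal/mol comes from the spread of the gaps' moves and says nothing of the error of either level.

Here the gap moves by 0.1 kcal/mol, which is within the allowance of 1.4 kcal/mol; the order of the two holds, with the phenyl member the lower at B3LYP-D3(BJ)/def2-SVP as at B3LYP-D3(BJ)/def2-TZVP.

How often such an estimate holds was counted on some computed cases of the class; for further cases it may hold less often.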